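The structures name the bonds at stake in `c1cc[c:1]([O:5][C:3](C2CCCC2)=[S:9])cc1>>c1cc[c:1]([S:9][C:3](C2CCCC2)=[O:5])cc1`: C1-S9 forms and C1-O5 breaks. C1 belongs to the phenyl ring, which moves from O5 to S9. C3 stays bonded to both of those atoms, O5-C3 rises to a double bond, and C3-S9 drops to a single bond. The five-membered carbon ring on C3 is drawn alike on both sides. As drawn, from left to right, this step is a 1,3 shift of an aryl group from oxygen to sulfur in O-aryl thiono compounds.

What has to be known before any barrier for this step can be trusted? To begin with, the structures it rests on. The saddle point and the minima on both sides were optimised at B3LYP-D3(BJ)/def2-SVP, and every other level here is a single point on those geometries. Unless the sentence names something else, read every energy as electronic energy at B3LYP-D3(BJ)/def2-SVP in the gas phase and every barrier as measured from the reactant at its lowest located minimum. Two questions stay open. How far does the barrier of this one saddle point differ from level to level? And how far does the reaction energy differ?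

What does leaving the geometry's own level do to the barrier? A careful reader asks it of each single point in turn, beginning here. From B3LYP-D3(BJ)/def2-SVP to PBE0-D3(BJ)/def2-TZVP//B3LYP-D3(BJ)/def2-SVP the barrier, counted from the reactant at its lowest located minimum, falls by 1.4 kcal/mol; both barriers are in electronic energy in the gas phase. The next level to question has another functional on the same basis set: from B3LYP-D3(BJ)/def2-SVP to ωB97M-V/def2-TZVP//B3LYP-D3(BJ)/def2-SVP the barrier, counted from the reactant at its lowest located minimum, rises by 1.8 kcal/mol; both barriers are in electronic energy in the gas phase. Then comes another functional again, taken on the basis set of the geometry: from B3LYP-D3(BJ)/def2-SVP to ωB97X-D/def2-SVP//B3LYP-D3(BJ)/def2-SVP the barrier, counted from the reactant at its lowest located minimum, rises by 4.2 kcal/mol; both barriers are in electronic energy in the gas phase. That same functional still has to be tried on the basis set of the two single points before it: from B3LYP-D3(BJ)/def2-SVP to ωB97X-D/def2-TZVP//B3LYP-D3(BJ)/def2-SVP the barrier, counted from the reactant at its lowest located minimum, rises by 1.9 kcal/mol; both barriers are in electronic energy in the gas phase.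

Those are differences, and each rests on two barriers. How high does the saddle point stand at each level? One set of structures, the saddle point and the minima on both sides as optimised at B3LYP-D3(BJ)/def2-SVP, gives a barrier in electronic energy above the reactant at its lowest located minimum in the gas phase of 41.9 kcal/mol at B3LYP-D3(BJ)/def2-SVP, 40.5 kcal/mol at PBE0-D3(BJ)/def2-TZVP, 43.7 kcal/mol at ωB97M-V/def2-TZVP, 46.1 kcal/mol at ωB97X-D/def2-SVP and 43.8 kcal/mol at ωB97X-D/def2-TZVP.

The minima on both sides also carry a number of their own, and it has to be asked for at every level, in the same order. The geometry's own level starts the series, where the calculation puts a reaction energy of -10.8 kcal/mol between the reactant and the product, each at its lowest located minimum, in electronic energy at B3LYP-D3(BJ)/def2-SVP in the gas phase. The first single point yields a reaction energy of -13.3 kcal/mol between the reactant and the product, each at its lowest located minimum, in electronic energy at PBE0-D3(BJ)/def2-TZVP//B3LYP-D3(BJ)/def2-SVP in the gas phase. Next comes a reaction energy of -12.2 kcal/mol between the reactant and the product, each at its lowest located minimum, in electronic energy at ωB97M-V/def2-TZVP//B3LYP-D3(BJ)/def2-SVP in the gas phase. The third single point brings a reaction energy of -10.5 kcal/mol between the reactant and the product, each at its lowest located minimum, in electronic energy at ωB97X-D/def2-SVP//B3LYP-D3(BJ)/def2-SVP in the gas phase. The series closes with a reaction energy of -12.9 kcal/mol between the reactant and the product, each at its lowest located minimum, in electronic energy at ωB97X-D/def2-TZVP//B3LYP-D3(BJ)/def2-SVP in the gas phase.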